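Which bonds change in this step, and where does the step stand in its class?

The step is drawn as `FC(F)C[C:8]#[CH:6].C[BH:4]C>>C[B:4](C)[C:8](CC(F)F)=[CH2:6]`: on the alkyne side, C6 bears one hydrogen and C8 bears a methylene group that leads on to a difluoromethyl group, while B4 bears two methyl groups and H4. The step drawn here, read from left to right, is a hydroboration of an alkyne by a free monomeric borane, boron and hydrogen adding to one side over four centres.

The alkyne is `[CH:6]#[C:8]CC(F)F`, a terminal alkyne, and the borane is `C[BH:4]C`, dimethylborane. The product side holds one molecule, `[CH2:6]=[C:8](CC(F)F)[B:4](C)C`, an alkenylborane. C8-B4 and C6-H4 are new on the product side. B4-H4 is gone: H4 passes from B4 to C6. C8-C6, triple in the alkyne, drops to a double bond. In the product, C8 bears B4, the methylene group and C6, and no hydrogen. C6 is a methylene end, with the former H4 and the hydrogen it already had. B4 has three carbon neighbours.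

Each reaction energy is taken between the separate, relaxed molecules of the two sides; the geometries come from B3LYP-D3(BJ)/def2-SVP and stay the same at both levels; the energies are electronic, in the gas phase. The reaction energy of this step is -48.4 kcal/mol at B3LYP/def2-SVP, -54.6 kcal/mol at B3LYP-D3(BJ)/def2-SVP: a shift of -6.2 kcal/mol. For this class (104 counted steps), shifts run from -8.0 kcal/mol to -4.2 kcal/mol in eight cases of ten, with a median of -5.3 kcal/mol; among those counted, this step lies inside that span. As to a further step of the class, take 5.3 kcal/mol off the value at B3LYP/def2-SVP, and the result estimates its reaction energy at B3LYP-D3(BJ)/def2-SVP; the margin is 2.7 kcal/mol (how far the span above reaches from its median); that margin is on the change of level alone. On this step: -48.4 kcal/mol less 5.3 kcal/mol gives -53.7 kcal/mol; the value computed at B3LYP-D3(BJ)/def2-SVP is -54.6 kcal/mol; the difference, 0.9 kcal/mol, is inside the margin.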